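`C[C:1]1=[C:6](C)[C@@H:2]2CC[C@H:8]1[C:4]2=[O:7]>>C[C:1]1=[CH:8]CC[CH:2]=[C:6]1C.[C-:4]#[O+:7]`

`C[C:1]1=[C:6](c2ccccc2)[C@@H:2]2CC[C@H:8]1[C:4]2=[O:7]>>C[C:1]1=[CH:8]CC[CH:2]=[C:6]1c1ccccc1.[C-:4]#[O+:7]`

One class holds both reactions shown: taken from left to right as drawn, either one is a cheletropic loss of carbon monoxide from a cyclic ketone to a diene.

The one change between the two structures is the group on C6: a methyl group in the methyl member, a phenyl ring in the phenyl member. The left-hand side of each reaction holds a single molecule, a cyclic ketone built on a six-membered carbon ring. The carbonyl carbon C4 spans that ring as a bridge between C2 and C8, and O7 is double-bonded to C4. The right-hand side holds two molecules. One is the diene, a six-membered ring with two carbon-carbon double bonds. The other is carbon monoxide, made up of C4 and O7.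

Both reactions change the same bonds. C2-C4 and C8-C4 are gone on the right-hand side. C2-C6 rises to a double bond, C1-C8 rises to a double bond, and C6-C1 drops to a single bond. C4-O7, drawn double on the left-hand side, is drawn triple on the right-hand side, with a formal negative charge on C4 and a formal positive charge on O7.

In both members the changed group stands on C6 itself, an atom whose bonds change. On the left-hand side C6 carries the group at one end of the C6-C1 double bond, next to C2, which is bonded to C4. On the right-hand side C6 carries it at one end of the C2-C6 double bond, next to C1.

Right-hand side less left-hand side, taken between the separate, relaxed molecules of the two sides: that is either member's reaction energy; structures are not part of the comparison: reactants and products are those optimised at B3LYP-D3(BJ)/def2-SVP for both levels; lower means further towards the negative; at 1.0 kcal/mol or less apart, two reaction energies are too close to call; the reaction energies compared are electronic ones, for the gas phase.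

The methyl member's reaction energy at M06-2X/def2-TZVP amounts to 7.0 kcal/mol, the phenyl member's to 8.3 kcal/mol, so that the methyl member lies 1.3 kcal/mol lower.

At ωB97M-V/def2-TZVP, 9.4 kcal/mol is computed as the reaction energy of the methyl member, 10.3 kcal/mol as that of the phenyl member, 0.9 kcal/mol from each other: no lower member is named.

The phenyl member's reaction energy less the methyl member's equals the energy of an exchange on paper, in which the phenyl member's reaction runs forwards and the methyl member's backwards.

On going from M06-2X/def2-TZVP to ωB97M-V/def2-TZVP the reaction energy of the methyl member shifts by +2.4 kcal/mol, the one of the phenyl member by +2.0 kcal/mol; the difference between the two changes by 0.4 kcal/mol, from +1.3 kcal/mol to +0.9 kcal/mol.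

For 320 counted pairs from 264 reactions of the class, the median shift of a reaction energy is 1.8 kcal/mol in size, the median change of a difference 0.3 kcal/mol; eight in ten differences change by 0.5 kcal/mol or less; a lower member can be named at M06-2X/def2-TZVP in 173 pairs: at ωB97M-V/def2-TZVP the same member is lower in 154, the other in none, and the call is too close in 19; this pair is one of the pairs counted for the class.

If a pair is a new one of this class, the difference at M06-2X/def2-TZVP is kept as the estimate at ωB97M-V/def2-TZVP, with 0.5 kcal/mol either way covering eight cases out of ten; of the 173 ranked pairs the ranking survives in 154; single reaction energies are shifted at least twice as much, 1.8 kcal/mol against 0.3 kcal/mol in the median; the counts compare one setting with the other and give no verdict on either level.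

Held against that rule, this pair's difference changes by 0.4 kcal/mol, within the rule's 0.5 kcal/mol; the ranking that can be given at M06-2X/def2-TZVP, with the methyl member lower, is too close to call at ωB97M-V/def2-TZVP.

How often such an estimate holds was counted on some computed cases of the class; for further cases it may hold less often.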